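Notes on one ring opening with two outcomes. The drawing shows a four-membered ring with a carbonyl group in it. In `CC[C@@H:1]1[C:6](=O)[CH:8]=[C:9]1C`, C1 carries the ethyl group and one hydrogen and is bonded to the carbonyl carbon C6. C9 carries the methyl group. C8 carries one hydrogen, stands between C6 and C9, and shares the ring double bond with C9. The second drawing, `CC[C@H:1]1[C:6](=O)[CH:8]=[C:9]1C`, has the same connections; the stereo mark at C1 is what differs. The two are mirror images, and either enantiomer can take either of the two paths below.

Now the bonds. C6-C1 breaks, and that is the one bond lost from the ring. C6-C8 rises to a double bond. C9-C1 rises to a double bond. C8-C9 drops to a single bond. No atom leaves the molecule: the ring becomes an open chain. In that chain, C6 keeps its oxygen and C8 keeps its hydrogen. C1 keeps the ethyl group and its hydrogen, and C9 keeps the methyl group.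

The same list of bonds changes on both paths, and the paths go by the name of the alkene they make. The E-alkene path is `CC[C@@H:1]1[C:6](=O)[CH:8]=[C:9]1C>>CC/[CH:1]=[C:9](\C)[CH:8]=[C:6]=O`. The Z-alkene path is `CC[C@H:1]1[C:6](=O)[CH:8]=[C:9]1C>>CC/[CH:1]=[C:9](/C)[CH:8]=[C:6]=O`.

One convention for these notes: by bond order is meant the Wiberg bond order in the IAO basis, at B3LYP-D3(BJ)/def2-SVP. Open questions to work through: how far has C6-C1 gone at each transition state, how high is each barrier, and does anything tell the two transition states apart?

Take the E-alkene path, and watch the breaking bond: C6-C1 stands at 56% of its change in bond order at the E-alkene transition state. Now the Z-alkene path, with the same bond in view: C6-C1 stands at 59% of its change in bond order at the Z-alkene transition state.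

Next come the heights, with both paths counted from the ring. What follows is electronic energy at ωB97M-V/def2-TZVP on geometries from B3LYP-D3(BJ)/def2-SVP in the gas phase wherever nothing else is named, with each barrier counted from the reactant at its lowest located minimum. Setting the two saddle points side by side, going from the Z-alkene path to the E-alkene path lowers the barrier in electronic energy above the reactant at its lowest located minimum at ωB97M-V/def2-TZVP//B3LYP-D3(BJ)/def2-SVP in the gas phase by 3.2 kcal/mol, from 32.3 kcal/mol to 29.1 kcal/mol. The verdict from these barriers: the E-alkene path is favoured over the Z-alkene path, of the paths computed.

What sets the two transition states apart? Start with the breaking bond: the share of its change in bond order that C6-C1 has made at the Z-alkene transition state, 59%, and that at the E-alkene transition state, 56%, are about the same. Where does each saddle point stand between ring and chain? In the calculation, the transition state is central in both paths.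

And how do the two ends of each path compare, ring against open chain? The reaction energy in electronic energy between the separate, relaxed molecules of the two sides at ωB97M-V/def2-TZVP//B3LYP-D3(BJ)/def2-SVP in the gas phase on the Z-alkene path, 0.8 kcal/mol, and that on the E-alkene path, 1.6 kcal/mol, are about the same.

For later rereading, here is the barrier pair once more from the geometry step: the barrier in electronic energy above the reactant at its lowest located minimum at B3LYP-D3(BJ)/def2-SVP in the gas phase on the E-alkene path, 26.4 kcal/mol, is lower than that on the Z-alkene path, 29.9 kcal/mol.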